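Question: what stands on each side of the step `CC(C)(C)[C@H]1C[C@H:7]2[N:3]=[N:5][C@:1]1(C)[N:8]=[N:4]2>>CC(C)(C)[C@H]1C[CH:7]=[N:3][N:5]=[C:1]1C.[N:4]#[N:8]`, and which bonds change? C1 carries a methyl group and is bonded to a ring carbon bearing a tert-butyl group, while C7 carries one hydrogen and is bonded to a methylene carbon. As drawn, from left to right, this step is a retro-Diels-Alder loss of dinitrogen from the bicyclic adduct of an azine and an alkene. The reactant `CC(C)(C)[C@H]1C[C@H:7]2[N:3]=[N:5][C@:1]1(C)[N:8]=[N:4]2` has C1 and C7 as its bridgeheads, joined by three bridges of two atoms each: N3 with N5, N8 with N4, and the tert-butyl-bearing carbon with the methylene carbon. Both nitrogen bridges are drawn with a double bond. The product side holds two separate molecules. The organic product `C[C:1]1=[N:5][N:3]=[CH:7]C[C@@H]1C(C)(C)C` is a single six-membered ring of four carbons and two adjacent nitrogens, with two carbon-nitrogen double bonds. The other product, `[N:4]#[N:8]`, is dinitrogen, made up of N4 and N8. C1-N8 breaks, and N4-C7 breaks. No bond joins a new pair of atoms on the product side. C1-N5 rises to a double bond, and C7-N3 rises to a double bond. N8-N4 rises to a triple bond. N3-N5 drops to a single bond. One set of geometries, optimised at B3LYP-D3(BJ)/def2-SVP, serves both levels; electronic energies in the gas phase are used throughout; a reaction energy is the difference between the separate, relaxed molecules of the two sides. At B3LYP-D3(BJ)/def2-SVP this step's reaction energy is -34.1 kcal/mol; at ωB97M-V/def2-TZVP it is -37.2 kcal/mol: the reaction energy shifts by -3.1 kcal/mol. Within the class, over 538 counted steps, the median shift is -3.1 kcal/mol, with eight of ten between -3.6 kcal/mol and -2.4 kcal/mol; this step is among those counted and lies inside that span. Given a further step of the class, the reaction energy at ωB97M-V/def2-TZVP is estimated as the one at B3LYP-D3(BJ)/def2-SVP less 3.1 kcal/mol, usually to within 0.7 kcal/mol (how far the span above reaches from its median); the margin is on the shift between the two levels alone, not on how accurate either level is. On this step -34.1 kcal/mol less 3.1 kcal/mol gives -37.2 kcal/mol, which is the value computed at ωB97M-V/def2-TZVP to the tenth.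

How often such an estimate holds was counted on some computed cases of the class; for further cases it may hold less often.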